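`CC(=O)OC[C:9]1=[CH:8][C@H:2](C)[S:6](=O)(=O)[CH2:7]1`

Making the diene means breaking C2-S6 and C7-S6, and S6 leaves with its two oxygens as sulfur dioxide. Three carbon-carbon bonds change as well: C2-C8 and C9-C7 rise to double bonds, and C8-C9 drops to a single bond. Written out for the acetoxymethyl member, the step is `CC(=O)OC[C:9]1=[CH:8][C@H:2](C)[S:6](=O)(=O)[CH2:7]1>>CC(=O)OC[C:9](/[CH:8]=[CH:2]/C)=[CH2:7].O=[S:6]=O`.

The second substrate is `CC(=O)N(C)[C:9]1=[CH:8][C@@H:2](C)[S:6](=O)(=O)[CH2:7]1`, the same ring with one thing altered: the group on C9. In the acetoxymethyl member a methylene carbon links the ester oxygen to C9. In the acetyl(methyl)amino member the amide nitrogen sits directly on C9. The change stands on a reacting atom. C9 is bonded to both C7 and C8, and both of those bonds change. C7 carries S6 and is bonded to C9, while C2 is reached from C9 through C8.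

What I want from the calculation is plain. What does this swap do to the barrier? Do the two breaking bonds respond alike, or does C7-S6 part company with C2-S6? Where does the step end in each case?

Unless something else is named, an energy here is an electronic energy at ωB97M-V/def2-TZVP on geometries from B3LYP-D3(BJ)/def2-SVP in the gas phase, and a barrier is counted from the reactant at its lowest located minimum. On the barrier itself, going from the acetoxymethyl member to the acetyl(methyl)amino member raises the barrier in electronic energy above the reactant at its lowest located minimum at ωB97M-V/def2-TZVP//B3LYP-D3(BJ)/def2-SVP in the gas phase by 1.9 kcal/mol, from 30.7 kcal/mol to 32.6 kcal/mol.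

Now the transition states, bond by bond, starting with the breaking bond whose carbon is attached to C9. Bond orders are Wiberg bond orders in the IAO basis, at B3LYP-D3(BJ)/def2-SVP. At C7-S6, the share of its change in bond order that C7-S6 has made at the transition state of the acetoxymethyl member, 47%, is larger than that at the transition state of the acetyl(methyl)amino member, 40%. Turning to C2-S6 and to the two breaking bonds as a pair, the two members are about the same in the mean share of their change in bond order that the two breaking bonds have made and the share of its change in bond order that C2-S6 has made, all at the transition state. Within the acetyl(methyl)amino member, C2-S6 is further along than C7-S6 at the transition state of the acetyl(methyl)amino member.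

How evenly do the two breaking bonds go? The synchronicity at the transition state of the acetyl(methyl)amino member, 0.78, is smaller than that at the transition state of the acetoxymethyl member, 0.87. Where on the path does the saddle point sit? The transition state is central in both members.

And where does the step end? The reaction energy in electronic energy between the separate, relaxed molecules of the two sides at ωB97M-V/def2-TZVP//B3LYP-D3(BJ)/def2-SVP in the gas phase for the acetoxymethyl member, 17.7 kcal/mol, and that for the acetyl(methyl)amino member, 17.0 kcal/mol, are about the same.

Read once more with the method that produced the geometries, the barrier in electronic energy above the reactant at its lowest located minimum at B3LYP-D3(BJ)/def2-SVP in the gas phase for the acetyl(methyl)amino member, 19.2 kcal/mol, is higher than that for the acetoxymethyl member, 16.2 kcal/mol.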